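I start with the bonds in `Fc1ccccc1[C@@H:8]1[CH2:4][CH:6]=[N:9]1>>Fc1ccccc1/[CH:8]=[N:9]\[CH:6]=[CH2:4]`: C4-C8, C4-C6, N9-C8 and C6-N9. I read the left side. C8, C4, C6 and N9 make a ring of four atoms, and the fluorinated benzene ring stands on C8. C6 and N9 share a double bond. C4 is a methylene group between C6 and C8. Now the right side. It is an open chain, in the order C8, N9, C6, C4.

I commit to the changes. C4-C8 breaks. C4-C6 rises to a double bond. N9-C8 rises to a double bond. C6-N9 drops to a single bond. Nothing new joins atoms that were apart on the left.

As drawn, from left to right, this step is a four-electron ring opening of a 1-azetine.

I take the saddle point and the minima on both sides as optimised at B3LYP-D3(BJ)/def2-SVP. Every other level here is a single point on those structures. I have three questions. How high is the barrier at each level? What reaction energy does each level give? How far does each barrier stand from the one at the level of the optimisation?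

I fix the convention: the level is B3LYP-D3(BJ)/def2-SVP in the gas phase and the energies are given in electronic energy, unless something else is named; a barrier is counted from the reactant at its lowest located minimum.

Crossing the saddle point costs a 35.2 kcal/mol barrier in electronic energy above the reactant at its lowest located minimum at B3LYP-D3(BJ)/def2-SVP in the gas phase. That is my anchor. I keep the structures and change the level. The next single point gives a 36.2 kcal/mol barrier in electronic energy above the reactant at its lowest located minimum at B3LYP/6-31G(d)//B3LYP-D3(BJ)/def2-SVP in the gas phase. For the same saddle point, I then write down a 35.6 kcal/mol barrier in electronic energy above the reactant at its lowest located minimum at B3LYP-D3(BJ)/6-31G(d)//B3LYP-D3(BJ)/def2-SVP in the gas phase. The remaining single point brings a 37.5 kcal/mol barrier in electronic energy above the reactant at its lowest located minimum at PBE0-D3(BJ)/def2-TZVP//B3LYP-D3(BJ)/def2-SVP in the gas phase.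

Now the two ends of the step, the ring and the open chain. I begin with a reaction energy of -7.6 kcal/mol in electronic energy between the separate, relaxed molecules of the two sides at B3LYP-D3(BJ)/def2-SVP in the gas phase. The single points on the minima add a reaction energy of -7.2 kcal/mol in electronic energy between the separate, relaxed molecules of the two sides at B3LYP/6-31G(d)//B3LYP-D3(BJ)/def2-SVP in the gas phase. Next I note a reaction energy of -7.0 kcal/mol in electronic energy between the separate, relaxed molecules of the two sides at B3LYP-D3(BJ)/6-31G(d)//B3LYP-D3(BJ)/def2-SVP in the gas phase. The list closes with a reaction energy of -3.1 kcal/mol in electronic energy between the separate, relaxed molecules of the two sides at PBE0-D3(BJ)/def2-TZVP//B3LYP-D3(BJ)/def2-SVP in the gas phase.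

That leaves my third question. I set each barrier against the anchor, in the same order.

In electronic energy in the gas phase, the change from B3LYP-D3(BJ)/def2-SVP to B3LYP/6-31G(d)//B3LYP-D3(BJ)/def2-SVP moves the barrier, counted from the reactant at its lowest located minimum, by 1.0 kcal/mol, which counts as about the same.

Next, in electronic energy in the gas phase, the change from B3LYP-D3(BJ)/def2-SVP to B3LYP-D3(BJ)/6-31G(d)//B3LYP-D3(BJ)/def2-SVP moves the barrier, counted from the reactant at its lowest located minimum, by 0.4 kcal/mol, which counts as about the same.

Finally, in electronic energy in the gas phase, the change from B3LYP-D3(BJ)/def2-SVP to PBE0-D3(BJ)/def2-TZVP//B3LYP-D3(BJ)/def2-SVP raises the barrier, counted from the reactant at its lowest located minimum, by 2.3 kcal/mol.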